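Which groups sit at the reacting atoms in `CC[C@@H:6](CC#N)[C:9](=O)[CH:5]=[N+:3]=[N-:1]>>CC[C@@H:6](CC#N)[CH:5]=[C:9]=O.[N:3]#[N:1]`? C9 is a carbonyl carbon standing between two other carbons, C6 on one side and C5 on the other. C5 bears one hydrogen and the diazo group, in which N3 carries the formal positive charge and the terminal N1 the formal negative charge. C6 bears one hydrogen, an ethyl group and a cyanomethyl group.

The step drawn here, read from left to right, is a Wolff rearrangement.

What leaves the reactant? The C5-N3 bond breaks, and the two nitrogens depart as a molecule of their own, `[N:3]#[N:1]`. N3 and N1 stay bonded to one another: their link, drawn as a double bond in the reactant, is a triple bond in this product, and neither atom carries a formal charge any more.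

Which carbon skeleton changes? The C6-C9 bond breaks and the C6-C5 bond forms in the same step. C6 passes from C9 to C5 with its hydrogen, its ethyl group and its cyanomethyl group. These three substituents are drawn unchanged on both sides of the arrow, the cyano group among them, and C6 is drawn as a stereocentre on both sides.

What is new in the organic product? The C9-C5 bond rises to a double bond in `CC[C@H:6]([CH:5]=[C:9]=O)CC#N`, a ketene. C5 now bears one hydrogen and C6, and C9 bears just C5 and the oxygen. One molecule goes in and two come out.

Electronic energies in the gas phase, barriers from the reactant at its lowest located minimum; both levels on geometries from B3LYP-D3(BJ)/def2-SVP. At M06-2X/def2-TZVP this step's barrier is 42.3 kcal/mol, at ωB97M-V/def2-TZVP 38.6 kcal/mol: a move by -3.7 kcal/mol. Its class, 97 steps computed alike, has a median of -4.0 kcal/mol for that change, with eight of ten from -4.3 kcal/mol to -3.7 kcal/mol: this step lies at the upper edge of that span. Add the class's median to a barrier at M06-2X/def2-TZVP: in eight of ten or more of these steps the sum lay within 0.3 kcal/mol of the barrier at ωB97M-V/def2-TZVP; on a next step of the class allow for as much. On this step itself 42.3 kcal/mol with the median added gives 38.3 kcal/mol, 0.3 kcal/mol from the 38.6 kcal/mol at ωB97M-V/def2-TZVP: within that allowance.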